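A: The forecaster saw the structures, the bonds that change, the level, the medium and what was asked. It saw no number of the calculation.

B: Then start with the structures.

A: Here is the step: `CCC(=O)c1cc[n:1][c:9]([N:2]=[N+:7]=[N-:8])c1>>CCC(=O)c1cc[n:1]2[c:9](c1)[n:2][n:7][n:8]2`

B: What class of step is that?

A: The step drawn here, read from left to right, is an azide-tetrazole ring closure.

B: Read the left side for me.

A: N1 is the ring nitrogen, and its neighbour C9 carries the azide chain N2, N7, N8. N8 is the terminal atom of that chain. A propanoyl group sits on the ring carbon para to N1.

B: And the right side?

A: N1 is now bonded to N8, so a new ring closes. The new bond is N1-N8. The product has a five-membered ring fused to the six-membered ring.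

B: How did the forecaster reason from there?

A: The forecaster reasoned that N1 would use its lone pair to bond to N8. It argued that the nucleophilicity of N1 and the electrophilicity of N8 should control the closure.

B: What role did it give the ketone?

A: The forecaster reasoned that the ketone would drain electron density from the ring and from the lone pair on N1, so the closure should be somewhat harder than for the unsubstituted parent.

B: Did anything pull the other way?

A: The forecaster argued that conjugation through C9 would polarize the azide and make N8 a willing acceptor. It also thought that the azide would have to turn toward N1 at a small cost in free energy. The forecaster weighed these factors and guessed a figure for the barrier.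

B: And the transition state?

A: The forecaster reasoned that no bond would have to break and, mistakenly, that the ring would be disturbed only as N1 pyramidalizes, when in fact N1 bonds through its in-plane lone pair and is planar in the aromatic product. It pictured N1-N8 shortening toward its product length and stopping roughly midway. The forecaster guessed a length for that bond on this picture. It concluded that the transition state would be central.

B: Now the calculation. On what terms are its energies given?

A: What follows is free energy (harmonic, 1 M) at ωB97M-V/def2-TZVP on geometries from B3LYP-D3(BJ)/def2-SVP in the gas phase wherever nothing else is named, with each barrier counted from the minimum at the reactant end of the path.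

B: How do the two ends of the path compare?

A: The closure comes with a reaction energy of -3.0 kcal/mol in free energy (harmonic, 1 M) between the minima at the two ends of the path at ωB97M-V/def2-TZVP//B3LYP-D3(BJ)/def2-SVP in the gas phase.

B: What does a continuum around the molecule do?

A: Going from the gas phase to a conductor-like polarizable continuum model of acetonitrile at B3LYP-D3(BJ)/def2-SVP, in electronic energy, lowers the barrier, counted from the reactant at its lowest located minimum, by 1.1 kcal/mol. With the second continuum model, going from the gas phase to the SMD (solvation model based on density) continuum model of acetonitrile at B3LYP-D3(BJ)/def2-SVP, in electronic energy, lowers the barrier, counted from the reactant at its lowest located minimum, by 2.0 kcal/mol.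

B: And the other medium?

A: Going from the gas phase to a conductor-like polarizable continuum model of toluene at B3LYP-D3(BJ)/def2-SVP, in electronic energy, moves the barrier, counted from the reactant at its lowest located minimum, by 0.6 kcal/mol, which counts as about the same. In its second model, going from the gas phase to the SMD (solvation model based on density) continuum model of toluene at B3LYP-D3(BJ)/def2-SVP, in electronic energy, lowers the barrier, counted from the reactant at its lowest located minimum, by 1.3 kcal/mol.

B: How high is the barrier itself?

A: The barrier in free energy (harmonic, 1 M) above the minimum at the reactant end of the path in the gas phase, always with the saddle point and the minima on both sides as optimised at B3LYP-D3(BJ)/def2-SVP, comes to 20.9 kcal/mol at B3LYP-D3(BJ)/def2-SVP, 20.3 kcal/mol at PBE0-D3(BJ)/def2-TZVP, 21.4 kcal/mol at ωB97X-D/6-311+G(d,p), 22.2 kcal/mol at ωB97X-D/def2-TZVP and 20.4 kcal/mol at ωB97M-V/def2-TZVP. The blind forecast of 23.0 kcal/mol for the barrier in free energy (harmonic, 1 M) above the minimum at the reactant end of the path at ωB97M-V/def2-TZVP//B3LYP-D3(BJ)/def2-SVP in the gas phase was 2.6 kcal/mol too high.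

B: Turn to the new bond.

A: The optimised structures have N1-N8 at 1.35 Å at the product end of the path and N1-N8 at 1.98 Å at the transition state. For that distance, the forecast of 2.05 Å for N1-N8 was 0.07 Å too long, which counts as a hit.

B: What can be said about the electrons?

A: By bond order is meant the Wiberg bond order in the IAO basis, by charge the IAO charge, at B3LYP-D3(BJ)/def2-SVP. Along the path the bonds change in one stage. The ring nitrogen shows -0.31 e on N1 at the reactant end of the path and -0.18 e on N1 at the transition state. The end of the chain shows -0.13 e on N8 at the reactant end of the path and -0.07 e on N8 at the transition state.

B: What do the three changing bonds look like at the saddle point?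

A: The computed structure has N1-N8 with a bond order of 0.45, C9-N2 with a bond order of 1.18 and N7-N8 with a bond order of 2.10.

B: How far has the new bond come?

A: N1-N8 has covered 36% of the way to its product bond order. On the place of the saddle point along the path, the blind forecast that the transition state would be central does not hold: this is an early transition state.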